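How high is the barrier of the step `C=C/[CH:3]=[N+:5](/C)[O-:1].c1coc([C:4]#[CH:8])n1>>C=C[C@@H:3]1[N:5](C)[O:1][C:4](c2ncco2)=[CH:8]1` at each of the levels of theory applied to its optimised structures?

At the saddle point the reacting atoms form a ring of five atoms: C3, N5, O1, C4 and C8. On the left, C3 carries an ethenyl group and a hydrogen and is double-bonded to N5. N5 bears a methyl group, a formal positive charge and O1, which holds a formal negative charge. In the other molecule, C4 and C8 share a triple bond; C4 bears an oxazole ring, and C8 is the terminal carbon with its hydrogen. Two bonds form, C3-C8 and O1-C4. C3-N5 drops to a single bond, and C4-C8 drops to a double bond. Both formal charges are gone on the right, where the drawn product carries the oxazole ring on C4 and the ethenyl group on C3. The step drawn here, read from left to right, is a 1,3-dipolar cycloaddition of a nitrone to an alkyne.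

The saddle point and the minima on both sides were optimised at B3LYP-D3(BJ)/def2-SVP. Every other level is a single point on those structures. What barrier belongs to the optimisation level, what does each single point give, and how far apart do the values lie?

For the energies, here the level is B3LYP-D3(BJ)/def2-SVP in the gas phase, energies are told in electronic energy and a barrier is measured from the separated molecules, save where something else is named. The starting value for this step is a 9.7 kcal/mol barrier above the separated molecules, in electronic energy at B3LYP-D3(BJ)/def2-SVP in the gas phase. The first single point yields a 15.7 kcal/mol barrier above the separated molecules, in electronic energy at B3LYP/6-31G(d)//B3LYP-D3(BJ)/def2-SVP in the gas phase. The second yields a 16.6 kcal/mol barrier above the separated molecules, in electronic energy at B3LYP/def2-SVP//B3LYP-D3(BJ)/def2-SVP in the gas phase. The third yields a 14.1 kcal/mol barrier above the separated molecules, in electronic energy at B3LYP-D3(BJ)/def2-TZVP//B3LYP-D3(BJ)/def2-SVP in the gas phase.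

Now the whole step, from the two reactants to the ring product. Its starting value is a -44.1 kcal/mol reaction energy between the separate, relaxed molecules of the two sides, in electronic energy at B3LYP-D3(BJ)/def2-SVP in the gas phase. The first single point yields a -39.8 kcal/mol reaction energy between the separate, relaxed molecules of the two sides, in electronic energy at B3LYP/6-31G(d)//B3LYP-D3(BJ)/def2-SVP in the gas phase. The second yields a -38.3 kcal/mol reaction energy between the separate, relaxed molecules of the two sides, in electronic energy at B3LYP/def2-SVP//B3LYP-D3(BJ)/def2-SVP in the gas phase. The third yields a -37.2 kcal/mol reaction energy between the separate, relaxed molecules of the two sides, in electronic energy at B3LYP-D3(BJ)/def2-TZVP//B3LYP-D3(BJ)/def2-SVP in the gas phase.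

That leaves the distance of each barrier from the starting value, taken in the same sequence. For the first single point, in electronic energy in the gas phase, the change from B3LYP-D3(BJ)/def2-SVP to B3LYP/6-31G(d)//B3LYP-D3(BJ)/def2-SVP raises the barrier, counted from the separated molecules, by 6.0 kcal/mol. For the second, in electronic energy in the gas phase, the change from B3LYP-D3(BJ)/def2-SVP to B3LYP/def2-SVP//B3LYP-D3(BJ)/def2-SVP raises the barrier, counted from the separated molecules, by 6.9 kcal/mol. For the third, in electronic energy in the gas phase, the change from B3LYP-D3(BJ)/def2-SVP to B3LYP-D3(BJ)/def2-TZVP//B3LYP-D3(BJ)/def2-SVP raises the barrier, counted from the separated molecules, by 4.4 kcal/mol.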